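Which bonds are made and broken between the labelled atoms in the step `O=c1o[cH:8][cH:3][cH:6][cH:2]1.O=C1C[C:7](=[CH2:1])C(=O)O1>>O=C1C[C@@:7]2(C(=O)O1)[C@H:2]1C(=O)O[C@H:8]([CH:3]=[CH:6]1)[CH2:1]2`, and what stands at each reacting atom?

Bonds C2-C7 and C8-C1 have to be made, and no pair of atoms loses its bond altogether. The step drawn here, read from left to right, is a Diels-Alder reaction of a 2-pyrone with an alkene.

The pyrone `O=c1[cH:2][cH:6][cH:3][cH:8]o1` is a six-membered ring of five carbons and one oxygen. In this ring, C2 is bonded to the carbonyl carbon, C8 is bonded to the ring oxygen, and C6 and C3 link C2 to C8. The alkene `[CH2:1]=[C:7]1CC(=O)OC1=O` is a five-membered cyclic anhydride. Its ring carbon C7 bears the exocyclic methylene carbon C1 and is also bonded to a ring methylene carbon and to a carbonyl carbon of the anhydride.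

In the product `O=C1C[C@@:7]2([CH2:1][C@H:8]3[CH:3]=[CH:6][C@@H:2]2C(=O)O3)C(=O)O1`, the new bonds close a six-membered all-carbon ring of C2, C6, C3, C8, C1 and C7. C2-C6 and C3-C8, drawn as double bonds in the pyrone, each drop to a single bond, and C6-C3 rises to a double bond. C7-C1 drops to a single bond. C2 and C8 are bridgeheads, and the third bridge between them is the carbonyl carbon with the oxygen of the lactone. C2 bears one hydrogen, and C8 bears one hydrogen beside the lactone oxygen. C1 is a methylene carbon. C7 has four carbon neighbours and is the spiro atom shared with the anhydride ring. The product is drawn with a defined configuration at C2, C7 and C8.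

Both levels are run on one set of geometries, from B3LYP-D3(BJ)/def2-SVP; each reaction energy is taken between the separate, relaxed molecules of the two sides; the energies are electronic, in the gas phase. This step's reaction energy reads -24.0 kcal/mol at B3LYP-D3(BJ)/def2-SVP and -16.8 kcal/mol at B3LYP-D3(BJ)/def2-TZVP: a shift of +7.2 kcal/mol. For this class (317 counted steps), the median shift is +7.0 kcal/mol, with eight of ten between +6.2 kcal/mol and +8.4 kcal/mol; this step, one of those counted, lies inside that span. As to a further step of the class, add 7.0 kcal/mol to its reaction energy at B3LYP-D3(BJ)/def2-SVP to estimate the one at B3LYP-D3(BJ)/def2-TZVP, with a margin of 1.4 kcal/mol, as far as that span reaches from the median; the margin is on the shift between the two levels alone, not on how accurate either level is. This step by the rule: -24.0 kcal/mol plus 7.0 kcal/mol comes to -17.0 kcal/mol, against -16.8 kcal/mol at B3LYP-D3(BJ)/def2-TZVP, 0.2 kcal/mol away, inside the margin. For steps of this kind the more reliable ωB97M-V/def2-TZVP puts the reaction energy about 12 kcal/mol lower than B3LYP-D3(BJ)/def2-TZVP does, which would make it about -29 kcal/mol for this step.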